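A: Here is the step as drawn: `CO[C:3](=O)[CH-:8][N+:4](C)(C)[C@H:7](C)[CH:9]=[CH2:1]>>CO[C:3](=O)[C@@H:8]([CH2:1]/[CH:9]=[CH:7]\C)[N:4](C)C`. The forecaster thought at once of a zwitterion collapsing into a neutral molecule.

B: Before we follow that, read me the drawing. Which atoms carry what?

A: C8 bears the formal negative charge and is joined to the ester carbon C3. N4 bears the formal positive charge, two methyl groups, C8 and C7. C7 carries one methyl group and the vinyl unit, with C9 bonded to C7 and C1 at the terminal end. On the product side N4 is a neutral amine nitrogen on C8, and C1 is joined to C8. C1-C8 forms and C7-N4 breaks. In the same step C1-C9 drops to a single bond and C9-C7 rises to a double bond. As drawn, from left to right, this step is a [2,3]-sigmatropic rearrangement of an allylic sulfonium or ammonium ylide.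

B: Which end did the forecaster treat as the attacking one?

A: The forecaster reasoned that C8 would act as the nucleophilic terminus. The forecaster argued that the loss of charge separation would give a large driving force. It concluded that such a step should have an early transition state.

B: What should that mean for the two bonds?

A: The forecaster pictured a forming bond C1-C8 that would still be long. It expected C7-N4 to be only modestly stretched. It reasoned that the ester group would stabilize C8 and slow the onset of bond formation, and that the forming distance would exceed the breaking one.

B: And the height of the barrier?

A: The forecaster expected the same ester stabilization to raise the barrier somewhat.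

B: Then on to the calculation. Where does the breaking bond stand?

A: The computed path opens with a C7-N4 distance of 1.60 Å at the reactant end of the path, and then comes a C7-N4 distance of 1.93 Å at the transition state. The forecast of 2.10 Å for C7-N4 was 0.17 Å too long.

B: And the forming bond at the saddle point?

A: The optimised structure has a C1-C8 distance of 3.00 Å. The forecast of 2.30 Å for C1-C8 was 0.70 Å too short. The path closes with a C1-C8 distance of 1.54 Å at the product end of the path.

B: Distances are one measure. How far have the two bonds come electronically?

A: Here by bond order is meant the Wiberg bond order in the IAO basis, by charge the IAO charge, at B3LYP-D3(BJ)/def2-SVP. The saddle point shows a C1-C8 bond order of 0.10 at the transition state and a C7-N4 bond order of 0.53. C1-C8 has made 8% of its change in bond order, and C7-N4 has made 36% of its change in bond order. The two forming and breaking bonds have made 22% of their change in bond order on average. The blind forecast that the transition state would be early holds: the saddle point is early. C7-N4 is further along than C1-C8 at the transition state, and the path runs in one stage.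

B: What do the neighbouring bonds show at that point?

A: In the vinyl unit and at the ester carbon the calculation has a C9-C7 bond order of 1.17 at the transition state, a C1-C9 bond order of 1.80 and a C8-C3 bond order of 1.24.

B: What happens to the charges on C8 and N4?

A: The ylide carbon starts with -0.41 e on C8 at the reactant end of the path, and next comes -0.32 e on C8 at the transition state. The nitrogen starts with 0.09 e on N4 at the reactant end of the path, and next comes 0.03 e on N4 at the transition state.

B: That leaves the energy. What does the whole step release, and how high is the climb?

A: For the energies, unless the sentence names something else, read every energy as electronic energy at ωB97M-V/def2-TZVP on geometries from B3LYP-D3(BJ)/def2-SVP in the gas phase and every barrier as measured from the reactant at its lowest located minimum. The whole step comes with a -39.2 kcal/mol reaction energy in electronic energy between the reactant and the product, each at its lowest located minimum at ωB97M-V/def2-TZVP//B3LYP-D3(BJ)/def2-SVP in the gas phase. For the climb, the calculation gives a barrier that comes to 12.3 kcal/mol in electronic energy above the reactant at its lowest located minimum at ωB97M-V/def2-TZVP//B3LYP-D3(BJ)/def2-SVP in the gas phase. The blind forecast of 17.0 kcal/mol for the barrier in electronic energy above the reactant at its lowest located minimum at ωB97M-V/def2-TZVP//B3LYP-D3(BJ)/def2-SVP in the gas phase was 4.7 kcal/mol too high.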